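`C[OH:7].[H]/N=[C:2](/C)[C@H:4](N)O>>N[CH2:4]O.[H]/N=[C:2](/C)[O:7]C` shows methanol beside an imine whose imine carbon carries a methyl group and a carbon bearing an amino group, a hydroxyl group and a hydrogen. The products drawn are aminomethanol and a methyl imidate. Two bonds form, C4-H7 and C2-O7, and two bonds break, O7-H7 and C4-C2. The reacting atoms form a ring of four atoms at the transition state. For the methanol and the imine, at either end of the path the molecules lie side by side in one complex.

Reactant end of the path, transition state, product end: in that order, the Wiberg orders (IAO basis, at B3LYP-D3(BJ)/def2-SVP) of the bonds that change: C4-H7 0.00, 0.43, 0.94; C2-O7 0.01, 0.24, 1.06; O7-H7 0.83, 0.21, 0.00; C4-C2 0.94, 0.23, 0.00. A synchronicity of 1 would mean that the bonds that form or break (C4-H7, C2-O7, O7-H7 and C4-C2) have all gone through the same share of their change in bond order at the transition state; it is 0.75.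

Again reactant end, transition state, product end of the path: the named atoms' IAO charges, at B3LYP-D3(BJ)/def2-SVP, in e: H7 0.35, 0.23, 0.11; O7 -0.53, -0.63, -0.34; C2 0.18, 0.29, 0.36; C4 0.15, 0.10, 0.06. O7 is the oxygen of methanol, bonded to a methyl group on both sides of the drawing; in the calculation, at the transition state O7 is more negative than at the reactant end of the path, by 0.10 e, and than at the product end, by 0.29 e. H7 is the hydroxyl hydrogen that O7 carries in methanol and that stands on the carbon of aminomethanol in the product, and on the way to the transition state H7 and O7 have become more negative by 0.12 e and 0.10 e: the two largest such shifts among the named atoms. C2 is the imine carbon, which keeps its methyl group and its double bond to nitrogen throughout the drawing; among the named atoms C2 has become more positive by 0.11 e on the way to the transition state, more than any other.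

Added up over the changing bonds that end at one atom, the Wiberg orders at the reactant end of the path, at the transition state and at the product end come to: O7 (C2-O7 and O7-H7): 0.84, 0.45, 1.06, lowest at the transition state; H7 (C4-H7 and O7-H7): 0.83, 0.64, 0.94, lowest at the transition state; C2 (C2-O7 and C4-C2): 0.95, 0.47, 1.06, lowest at the transition state. Lowest at the transition state, by 0.10 or more against both ends, in 95, neither lowest nor highest by that much in 5, highest in 0: that is how the sum of the orders of an atom's changing bonds stands in every 100 named atoms, in the steps computed for this set as this one was, that have two or more such bonds and are more negative at the transition state than at either end of the path; O7 is among the 95 with the lowest sum at the transition state.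

For this exchange at the imine carbon through the ring of four atoms the computed result is a barrier in electronic energy above the separated molecules at ωB97M-V/def2-TZVP//B3LYP-D3(BJ)/def2-SVP in the gas phase that comes to 80.4 kcal/mol.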